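In `COC(=O)c1ccc([SiH2:2][C:7](C)=[O:8])cc1>>COC(=O)c1ccc([SiH2:2][O:8][C:7]C)cc1`, the silicon atom Si2 carries two hydrogens, a benzene ring and the acetyl carbon C7, and C7 carries a methyl group and a doubly bonded oxygen, O8. As drawn, from left to right, this step is a 1,2-shift of silicon from carbon to oxygen in an acylsilane. One molecule stands on each side of the arrow, and neither carries a formal charge. The benzene ring has six carbons and two substituents in para relation: the silyl group on one ring carbon and a methyl ester on the ring carbon opposite. The ester group consists of a carbonyl carbon joined to the ring, a carbonyl oxygen, and a second oxygen that bears a methyl group. None of the ester's bonds stands among those that change, and the same goes for the bonds of the ring. The reacting atoms are Si2, C7 and O8. In the reactant they form an open chain: Si2 is bonded to C7, C7 is bonded to O8, and O8 has C7 as its sole neighbour. C7 has three neighbours, namely Si2, O8 and the methyl carbon. Between the reacting atoms, the Si2-O8 bond forms, the Si2-C7 bond breaks, and C7-O8 drops to a single bond. New in the product is the link from silicon to oxygen: Si2 now bears O8 beside its aryl ring and two hydrogens, O8 bears Si2 and C7 through single bonds, and C7 bears O8 and its methyl group, drawn as a divalent carbon with those two bonds alone. On geometries from B3LYP-D3(BJ)/def2-SVP throughout: electronic energies in the gas phase, with barriers from the reactant at its lowest located minimum. This step's barrier reads 35.0 kcal/mol at B3LYP-D3(BJ)/def2-SVP and 31.4 kcal/mol at B3LYP-D3(BJ)/def2-TZVP, a move by -3.6 kcal/mol. Of its class 77 steps are computed alike: for them that move has a median of -3.6 kcal/mol, and eight of ten lie between -4.1 kcal/mol and -3.2 kcal/mol: this step lies inside that span. For a next step of this class computed alike: add the class's median to the barrier at B3LYP-D3(BJ)/def2-SVP and allow for 0.5 kcal/mol: in eight of ten or more of these steps the sum lay that near the barrier at B3LYP-D3(BJ)/def2-TZVP. For this step the sum is 31.4 kcal/mol and the barrier at B3LYP-D3(BJ)/def2-TZVP 31.4 kcal/mol: 0.0 kcal/mol apart, within the allowance; with nothing added the two barriers lie 3.6 kcal/mol apart; this step is one of the 77 steps counted.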